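What happens at the top of the path for `CCC/[CH:2]=[CH:4]\[O:8][CH2:1][C:3]#[CH:6]>>CCC[C@H:2]([CH:6]=[C:3]=[CH2:1])[CH:4]=[O:8]`, and how high does that top stand?

The forecaster thought of six atoms moving in one cyclic array when it saw these structures. The step drawn here, read from left to right, is a propargyl Claisen-type [3,3]-sigmatropic rearrangement to an allene.

Before we go on, let us read the drawing together, atom by atom. On the left, C2 and C4 share a double bond, and C2 carries the propyl chain. C4 is joined to O8, O8 is joined to C1, and C1 is joined to C3, which shares a triple bond with C6. Walk along that chain and you pass six atoms: C2, C4, O8, C1, C3 and C6. On the right, C2 is a stereocentre bonded to C6, O8 is the aldehyde oxygen on C4, and C6, C3 and C1 make up an allene. So C2-C6 forms and O8-C1 breaks. Along with these, C2-C4 drops to a single bond, C4-O8 rises to a double bond, and C1-C3 rises to a double bond. C3-C6 is drawn triple on the left and double on the right.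

Now back to the forecaster. It reasoned that the alkyne would be a poorer partner than an alkene for the forming bond, since its in-plane pi bond would have to bend. It concluded that this bending should lift the barrier somewhat. The forecaster expected a long C2-C6 bond at the transition state, and it expected a stretched O8-C1 bond there too. The forecaster argued that the new carbon-oxygen double bond should make the step strongly exothermic. It inferred that the transition state should lie early.

Now let us go through the calculation one item at a time, beginning with the height. What follows is electronic energy at ωB97M-V/def2-TZVP on geometries from B3LYP-D3(BJ)/def2-SVP in the gas phase wherever nothing else is named, with each barrier counted from the reactant at its lowest located minimum. The calculation gives a 31.5 kcal/mol barrier in electronic energy above the reactant at its lowest located minimum at ωB97M-V/def2-TZVP//B3LYP-D3(BJ)/def2-SVP in the gas phase. The blind forecast of 31.0 kcal/mol for the barrier in electronic energy above the reactant at its lowest located minimum at ωB97M-V/def2-TZVP//B3LYP-D3(BJ)/def2-SVP in the gas phase came out 0.5 kcal/mol too low, which counts as a hit. Across the whole step there is a reaction energy of -23.1 kcal/mol in electronic energy between the separate, relaxed molecules of the two sides at ωB97M-V/def2-TZVP//B3LYP-D3(BJ)/def2-SVP in the gas phase.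

Next, look at the top itself. It is a saddle point with a single imaginary frequency of 521i cm-1. C2-C6 makes up 37% of the stretching of the two forming and breaking bonds in the imaginary mode, and O8-C1 makes up 63% of the stretching of the two forming and breaking bonds in the imaginary mode.

Take the new carbon-carbon bond. The optimised structure has C2-C6 at 2.22 Å at the transition state, set against C2-C6 at 1.52 Å at the product end of the path. The blind forecast of 2.20 Å for C2-C6 at the transition state came out 0.02 Å too short, which counts as a hit.

Turn to the carbon-oxygen bond that breaks. The calculation sets O8-C1 at 1.41 Å at the reactant end of the path beside O8-C1 at 1.79 Å at the transition state. The forecast of 1.92 Å for O8-C1 came out 0.13 Å too long, which counts as a hit.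

Two further measures help us now. Charges are IAO charges and bond orders are Wiberg bond orders in the IAO basis, at B3LYP-D3(BJ)/def2-SVP. The forming and breaking bonds carry a bond order of 0.32 for C2-C6 at the transition state and a bond order of 0.53 for O8-C1. On the oxygen side of the ring, the structure has a bond order of 1.33 for C4-O8 and a bond order of 1.49 for C2-C4. On the alkyne side, it has a bond order of 1.35 for C1-C3 and a bond order of 2.45 for C3-C6.

The charges come in pairs, so read each atom across. The oxygen atom shows a charge of -0.33 e on O8 at the reactant end of the path beside a charge of -0.40 e on O8 at the transition state. The carbon it parts from shows a charge of -0.05 e on C1 at the reactant end of the path beside a charge of -0.12 e on C1 at the transition state.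

Now put the bond orders on a scale from one end of the path to the other. C2-C6 stands at 33% of its change in bond order, and O8-C1 stands at 44% of its change in bond order. The two forming and breaking bonds have made 38% of their change in bond order on average, with a synchronicity of 0.85 at the transition state.

Where on the path does this put the top? The blind forecast that the transition state would be early holds: the transition state is early.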